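`c1ccc([C:5]#[N+:1][CH2-:7])cc1.FC(F)(F)C[C:9]#[CH:8]>>FC(F)(F)C[C:9]1=[CH:8][C:5](c2ccccc2)=[N:1][CH2:7]1`

`c1ccc([C:5]#[N+:1][CH2-:7])cc1.COC(=O)OC[C:9]#[CH:8]>>COC(=O)OC[C:9]1=[CH:8][C:5](c2ccccc2)=[N:1][CH2:7]1`

The two reactions shown share their class: either one, taken from left to right as drawn, is a 1,3-dipolar cycloaddition of a nitrile ylide to an alkyne.

Both the trifluoromethyl member and the methoxycarbonyloxy member start from the same nitrile ylide on the left-hand side: a phenyl ring on C5, then N1, then the methylene end C7. Beside it stands a terminal alkyne, with a hydrogen on C8 and a side chain on C9. The right-hand side of each reaction is a single molecule that holds both partners. Its new ring has five atoms: four carbons and one nitrogen. Two bonds are new on the right-hand side, the same two in both members: C5-C8 forms, and C7-C9 forms. C8-C9 and N1-C5, each a triple bond on the left-hand side, drop to double bonds on the right-hand side. No atom is lost between the two sides.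

The one change from member to member is the group at the end of the side chain. The trifluoromethyl member has a trifluoromethyl group there, bonded through its carbon to a methylene. The methoxycarbonyloxy member has a methoxycarbonyloxy group, bonded through an oxygen to a methylene. In both members that methylene is bonded to C9, which puts the group one methylene away from C9. On the right-hand side it stands in the same place, outside the ring.

Which member has the lower, that is the more negative, reaction energy is said only for differences above 1.0 kcal/mol; the four reaction energies are electronic energies, computed at B3LYP-D3(BJ)/def2-SVP; in the solvent model no structure is relaxed again: reactants and products stand as optimised in the gas phase; either member's reaction energy is a difference between the separate, relaxed molecules of the two sides: right-hand side less left-hand side.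

In the gas phase, -95.6 kcal/mol is computed as the reaction energy of the trifluoromethyl member, -96.7 kcal/mol as that of the methoxycarbonyloxy member; the methoxycarbonyloxy member's reaction energy is the lower of the two, by 1.1 kcal/mol.

In a conductor-like polarizable continuum model of toluene the reaction energy of the trifluoromethyl member is -95.1 kcal/mol and that of the methoxycarbonyloxy member -96.0 kcal/mol: a difference of 0.9 kcal/mol, too close to call.

The methoxycarbonyloxy member's reaction energy less the trifluoromethyl member's equals the energy of an exchange on paper, in which the methoxycarbonyloxy member's reaction runs forwards and the trifluoromethyl member's backwards.

The step from the gas phase to the conductor-like model of toluene changes the reaction energy of the trifluoromethyl member by +0.5 kcal/mol and that of the methoxycarbonyloxy member by +0.7 kcal/mol: the difference goes from -1.1 kcal/mol to -0.9 kcal/mol, a change of 0.2 kcal/mol.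

For this class the count runs over 175 pairs, which draw on 187 reactions: the median shift of a reaction energy is 0.6 kcal/mol in size, the median change of a difference 0.2 kcal/mol; eight in ten differences change by 0.3 kcal/mol or less; a lower member can be named in the gas phase in 99 pairs: in the conductor-like model of toluene the same member is lower in 93, the other in none, and the call is too close in 6; that count includes this pair.

For a pair of the class that was not counted, take the difference as it stands in the gas phase and use that value in the conductor-like model of toluene: eight pairs out of ten stay within 0.3 kcal/mol; the ranking is kept in 93 of 99 ranked pairs; single reaction energies are shifted at least twice as much, 0.6 kcal/mol against 0.2 kcal/mol in the median; what is measured is the change of medium, not the error of the continuum model.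

The rule, applied to this pair, misses by 0.2 kcal/mol, within the 0.3 kcal/mol allowed; in the gas phase the lower reaction energy belongs to the methoxycarbonyloxy member; in the conductor-like model of toluene the call is too close.

How often such an estimate holds was counted on some computed cases of the class; for further cases it may hold less often.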